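The ring of reacting atoms at the saddle point of `CC[CH2:3][S:5][S@:1](C(C)(C)C)=[O:6]>>CC[CH:3]=[S:5].CC(C)(C)[S:1][OH:6]` has five atoms: H3, C3, S5, S1 and O6. C3 carries an ethyl group and is bonded to S5; S5 is bonded to S1, and S1 bears O6 and a tert-butyl group. Around the ring, H3-O6 forms, while H3-C3 and S5-S1 break. C3-S5 rises to a double bond and S1-O6 drops to a single bond. As drawn, from left to right, this step is a syn elimination of a thiosulfinate over five centres, giving a thiocarbonyl compound and a sulfenic acid.

Where do the structures of this step come from? The saddle point and the minima on both sides were optimised at B3LYP-D3(BJ)/def2-SVP, and each further level in this text is a single point on those structures.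

How high is the saddle point above the reactant? Energies are given in electronic energy at B3LYP-D3(BJ)/def2-SVP in the gas phase and a barrier is counted from the reactant at its lowest located minimum, unless something else is named. The step carries a 17.6 kcal/mol barrier at B3LYP-D3(BJ)/def2-SVP in the gas phase, in electronic energy, above the reactant at its lowest located minimum.

What do the other levels give for this saddle point? Two of them keep the basis set of the optimisation. The first returns an 18.0 kcal/mol barrier at PBE0-D3(BJ)/def2-SVP//B3LYP-D3(BJ)/def2-SVP in the gas phase, in electronic energy, above the reactant at its lowest located minimum. The second returns a 20.3 kcal/mol barrier at ωB97X-D/def2-SVP//B3LYP-D3(BJ)/def2-SVP in the gas phase, in electronic energy, above the reactant at its lowest located minimum. The remaining three use a second basis set. Among these, the calculation arrives at a 24.6 kcal/mol barrier at B3LYP-D3(BJ)/def2-TZVP//B3LYP-D3(BJ)/def2-SVP in the gas phase, in electronic energy, above the reactant at its lowest located minimum. Next stands a 25.9 kcal/mol barrier at M06-2X/def2-TZVP//B3LYP-D3(BJ)/def2-SVP in the gas phase, in electronic energy, above the reactant at its lowest located minimum. The last of the three yields a 27.7 kcal/mol barrier at ωB97M-V/def2-TZVP//B3LYP-D3(BJ)/def2-SVP in the gas phase, in electronic energy, above the reactant at its lowest located minimum.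

What separates the two sides of the equation, the thiosulfinate on the left and the two product molecules on the right? The step has a reaction energy of 18.6 kcal/mol at B3LYP-D3(BJ)/def2-SVP in the gas phase, in electronic energy, between the separate, relaxed molecules of the two sides. In the order used for the barriers, the first entry is a reaction energy of 21.3 kcal/mol at PBE0-D3(BJ)/def2-SVP//B3LYP-D3(BJ)/def2-SVP in the gas phase, in electronic energy, between the separate, relaxed molecules of the two sides. Then comes a reaction energy of 14.7 kcal/mol at ωB97X-D/def2-SVP//B3LYP-D3(BJ)/def2-SVP in the gas phase, in electronic energy, between the separate, relaxed molecules of the two sides. With the second basis set, the calculation delivers a reaction energy of 23.8 kcal/mol at B3LYP-D3(BJ)/def2-TZVP//B3LYP-D3(BJ)/def2-SVP in the gas phase, in electronic energy, between the separate, relaxed molecules of the two sides. The next entry is a reaction energy of 19.8 kcal/mol at M06-2X/def2-TZVP//B3LYP-D3(BJ)/def2-SVP in the gas phase, in electronic energy, between the separate, relaxed molecules of the two sides. The last is a reaction energy of 20.8 kcal/mol at ωB97M-V/def2-TZVP//B3LYP-D3(BJ)/def2-SVP in the gas phase, in electronic energy, between the separate, relaxed molecules of the two sides.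

How far does each barrier lie from the value at the level of the optimisation? Take the levels in the order used above, beginning with the two that keep the basis set. In electronic energy in the gas phase, the change from B3LYP-D3(BJ)/def2-SVP to PBE0-D3(BJ)/def2-SVP//B3LYP-D3(BJ)/def2-SVP moves the barrier, counted from the reactant at its lowest located minimum, by 0.4 kcal/mol: the two values count as about the same. For the second of that pair, in electronic energy in the gas phase, the change from B3LYP-D3(BJ)/def2-SVP to ωB97X-D/def2-SVP//B3LYP-D3(BJ)/def2-SVP raises the barrier, counted from the reactant at its lowest located minimum, by 2.7 kcal/mol. Now the three with the second basis set. In electronic energy in the gas phase, the change from B3LYP-D3(BJ)/def2-SVP to B3LYP-D3(BJ)/def2-TZVP//B3LYP-D3(BJ)/def2-SVP raises the barrier, counted from the reactant at its lowest located minimum, by 7.0 kcal/mol. Next in that order, in electronic energy in the gas phase, the change from B3LYP-D3(BJ)/def2-SVP to M06-2X/def2-TZVP//B3LYP-D3(BJ)/def2-SVP raises the barrier, counted from the reactant at its lowest located minimum, by 8.3 kcal/mol. And for the last of the three, in electronic energy in the gas phase, the change from B3LYP-D3(BJ)/def2-SVP to ωB97M-V/def2-TZVP//B3LYP-D3(BJ)/def2-SVP raises the barrier, counted from the reactant at its lowest located minimum, by 10.1 kcal/mol.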